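I start with the bonds to be made in `FC(F)(F)[C:8]#[N+:4][O-:3].C[C@H](Br)[CH:9]=[O:2]>>C[C@H](Br)[C@@H:9]1[O:3][N:4]=[C:8](C(F)(F)F)[O:2]1`: C8-O2 and O3-C9. C8-O2 forms. O3-C9 forms. Nothing is drawn as breaking outright.

Now the partners, one at a time. In `[O-:3][N+:4]#[C:8]C(F)(F)F` the chain runs from the trifluoromethyl group to C8, from C8 to N4, and from N4 to O3. N4 carries the formal plus charge and O3 the formal minus charge. C8-N4 is drawn as a triple bond here. In `C[C@H](Br)[CH:9]=[O:2]` the carbonyl carbon is C9 and its oxygen is O2. C9 also bears a hydrogen and the carbon with the bromine and the methyl group.

I map the ends. O2 goes onto C8. O3 goes onto C9. O2-C9 drops to a single bond. C8-N4 is a double bond in the drawn product. I count the new ring: C9, O3, N4, C8, O2. That makes five atoms. The trifluoromethyl group stays on C8, and the bromine-bearing carbon stays on C9. C9 is a stereocentre in the product as drawn.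

The step drawn here, read from left to right, is a 1,3-dipolar cycloaddition of a nitrile oxide to a carbonyl group.

I keep my eye on C8-O2 and O3-C9. Three things stay open: the height of the climb, the place of the transition state, and the state of the bonds along the way. I fix my terms now. The level is B3LYP-D3(BJ)/def2-SVP in the gas phase and the energies are given in electronic energy, unless something else is named; a barrier is counted from the complex of the two partners. By bond order is meant the Wiberg bond order in the IAO basis.

I take up the path at C8 and O2, with O3 and C9 beside them. At 3% of the stretch of the path in which the bonds change the electronic energy at B3LYP-D3(BJ)/def2-SVP in the gas phase is 10.5 kcal/mol above the complex of the two partners, with C8-O2 at 2.32 Å (bond order 0.05), O3-C9 at 2.56 Å (0.06).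

How high is the top of the climb? The calculation gives an 18.4 kcal/mol barrier in electronic energy above the complex of the two partners at B3LYP-D3(BJ)/def2-SVP in the gas phase. Beside it stands an 18.2 kcal/mol barrier in electronic energy above the complex of the two partners at ωB97M-V/def2-TZVP//B3LYP-D3(BJ)/def2-SVP in the gas phase.

Where does the transition state lie? The transition state comes at 38% of the stretch of the path in which the bonds change.

How far have the two forming bonds come there? The two forming bonds have made 29% of their change in bond order at the transition state, on average: by that measure (under 40% early, over 60% late) it is early; where it lies on the way, in per cent of the stretch, is another measure. The path runs in one stage.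

Now I read C8-O2 and O3-C9 once more. At 77% of the stretch of the path in which the bonds change the electronic energy at B3LYP-D3(BJ)/def2-SVP in the gas phase is 4.4 kcal/mol below the complex of the two partners, with C8-O2 at 1.45 Å (bond order 0.93), O3-C9 at 1.89 Å (0.64). At 77% of that stretch the path is not yet at its end: the energy there lies 23.6 kcal/mol above the minimum at the product end of the path. The step has a -28.0 kcal/mol reaction energy in electronic energy between the minima at the two ends of the path at B3LYP-D3(BJ)/def2-SVP in the gas phase. B3LYP-D3(BJ)/def2-SVP puts this step's reaction energy too high: on the same geometries ωB97M-V/def2-TZVP gives -39.2 kcal/mol.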